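Student: In this step, `O=[C:1]1[CH2:2][C:3](c2ccoc2)=[CH:6][CH2:4][O:8]1>>O=[C:1]=[O:8].c1cc([C:3](=[CH2:2])[CH:6]=[CH2:4])co1`, which bonds change, and how high is its barrier?

Tutor: Begin with the groups on the drawing of the reactant, `O=[C:1]1[CH2:2][C:3](c2ccoc2)=[CH:6][CH2:4][O:8]1`, a six-membered ring. C1 is a carbonyl carbon: it bears a doubly bound oxygen outside the ring and is joined to the ring oxygen O8 and to the methylene carbon C2. O8 links C1 to a second methylene carbon, C4. C2 stands next to C3, which carries a furan ring and is doubly bound to C6, a carbon with one hydrogen, and C6 closes the ring at C4. As drawn, from left to right, this step is a retro-hetero-Diels-Alder loss of carbon dioxide from a 3,6-dihydro-2-pyranone to a diene. Two bonds break: C2-C1 and C4-O8. C1 and O8 leave with the carbonyl oxygen as carbon dioxide, `O=[C:1]=[O:8]`, in which O8-C1 rises to a double bond. C2-C3 rises to a double bond, C6-C4 rises to a double bond, and C3-C6 drops to a single bond. The diene `[CH2:4]=[CH:6][C:3](=[CH2:2])c1ccoc1` has C2 and C4 as its methylene ends.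

As its zero a barrier has the reactant at its lowest located minimum; every structure stays as optimised in the gas phase; a solvent model changes the energy alone; every barrier here is an electronic energy at B3LYP-D3(BJ)/def2-SVP. For this step a barrier of 37.2 kcal/mol in the gas phase stands beside one of 33.4 kcal/mol in a conductor-like polarizable continuum model of acetonitrile: the change of medium shifts the barrier by -3.8 kcal/mol. In the class as counted, 493 steps, the median of the shifts is -2.4 kcal/mol, and -4.2 kcal/mol to -0.8 kcal/mol is the span of eight in ten; this step, itself counted, lies within that span. Should a further step of the class come up, the estimate of the barrier in the conductor-like model of acetonitrile is the value in the gas phase less 2.4 kcal/mol; that estimate has a margin of 1.8 kcal/mol, the farthest that the span runs from its median; what the margin covers is the shift's spread among the counted steps, not a model's error; with 1.8 kcal/mol of margin on 2.4 kcal/mol, eight cases of ten share the sign of the shift, while its size runs from -4.2 kcal/mol to -0.8 kcal/mol. With this step's own numbers the rule reads 37.2 kcal/mol less 2.4 kcal/mol, or 34.8 kcal/mol, beside 33.4 kcal/mol computed in the conductor-like model of acetonitrile, a distance of 1.4 kcal/mol, inside the margin; had nothing been taken off, 3.8 kcal/mol would lie between the two.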